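The forecaster saw only the drawn structures, the list of bonds that change, the level and the medium; no energy, no distance and no bond order from the calculation was available to it. The reactant `C[O:9][CH:6]1C[O:3][CH2:7]1` is a ring of four atoms made of O3, C7, C6 and one further methylene carbon, and C6 carries a methoxy group through O9. The product `C[O:9][CH2:7][C@H:6]1C[O:3]1` is a ring of three atoms in which O3 is bonded to C6, while C7 stands outside the ring and carries O9. Four bonds change in the step. O9-C7 forms and C6-O3 forms. O3-C7 breaks and O9-C6 breaks. The whole step reads `C[O:9][CH:6]1C[O:3][CH2:7]1>>C[O:9][CH2:7][C@H:6]1C[O:3]1`.

The forecaster reasoned that both oxygen atoms would have to bridge the two carbons in one transition state. It reasoned that each oxygen would be partly bonded to two carbons, and that C6 and C7 would be pushed toward cation-like character. The oxygen lone pairs were expected to steady the developing positive charge, so the forecaster expected some relief compared with the shift of a carbon group. The process should nevertheless remain costly in the forecaster's view. The forecaster judged the two ends of the step to be close in energy, so the saddle point should lie about midway with both new bonds partly made. O3 and C6 already face each other across the ring, so the forecaster expected that contact to shorten only somewhat on the way up. O9 and C7 were thought to start from a greater separation, so that contact should remain the longer of the two new ones at the saddle point.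

The geometry comes before the energy. In the optimised saddle point the reacting atoms form a ring of four atoms, characterised by a single imaginary frequency of 708i cm-1. The migrating methoxy oxygen shows an O9-C7 distance of 1.89 Å at the transition state. The forecast of 2.05 Å for O9-C7 came out 0.16 Å too long. The ring oxygen reaches toward C6 with a C6-O3 distance of 2.00 Å. As to this second contact, the forecast of 1.95 Å for C6-O3 came out 0.05 Å too short, which counts as a hit. The guess that O9-C7 would remain the longer of the two new contacts did not hold: it is the shorter. The two bonds that are given up stand at an O3-C7 distance of 2.29 Å and an O9-C6 distance of 1.71 Å.

How far has each bond come? For what follows, charges are IAO charges and bond orders are Wiberg bond orders in the IAO basis, at B3LYP-D3(BJ)/def2-SVP. Among the new bonds, O9-C7 has covered 45% of the way to its product bond order at the transition state, and C6-O3 has covered 25% of the way to its product bond order. Among the old ones, O3-C7 has covered 72% of the way to its product bond order, and O9-C6 has covered 45% of the way to its product bond order. On average the four forming and breaking bonds stand at 47% of their change in bond order. Concerning the place of the saddle point on the path, the blind forecast that the transition state would be central holds: this is a central transition state.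

The height of the saddle point is the remaining question. By convention, the level is M06-2X/def2-TZVP//B3LYP-D3(BJ)/def2-SVP in the gas phase and the energies are given in electronic energy, unless something else is named; a barrier is counted from the minimum at the reactant end of the path. The step has a reaction energy in electronic energy between the minima at the two ends of the path at M06-2X/def2-TZVP//B3LYP-D3(BJ)/def2-SVP in the gas phase that comes to -2.2 kcal/mol. The geometry level itself yields a 78.2 kcal/mol barrier in electronic energy above the minimum at the reactant end of the path at B3LYP-D3(BJ)/def2-SVP in the gas phase. A second functional on the same geometries returns an 81.6 kcal/mol barrier in electronic energy above the minimum at the reactant end of the path at ωB97M-V/def2-TZVP//B3LYP-D3(BJ)/def2-SVP in the gas phase. The reference calculation finds an 86.2 kcal/mol barrier in electronic energy above the minimum at the reactant end of the path at M06-2X/def2-TZVP//B3LYP-D3(BJ)/def2-SVP in the gas phase. For this climb, the blind forecast of 57.0 kcal/mol for the barrier in electronic energy above the minimum at the reactant end of the path at M06-2X/def2-TZVP//B3LYP-D3(BJ)/def2-SVP in the gas phase came out 29.2 kcal/mol too low.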